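Which ring of atoms holds the bonds that change in `C=C[N:3]=[N+:5]=[N-:7].C[C:9](Oc1ccccc1)=[CH2:4]>>C=C[N:3]1[N:5]=[N:7][C@:9](C)(Oc2ccccc2)[CH2:4]1`? At the saddle point the reacting atoms N3, N5, N7, C9 and C4 form a ring of five atoms. As drawn, from left to right, this step is a 1,3-dipolar cycloaddition of an azide to an alkene.

What can be read off the drawing alone? The azide carries a vinyl group on N3 and ends in N7. The alkene has a methylene end, C4, and its other carbon, C9, bears a methyl group and a phenoxy group. Two bonds form, N3-C4 and N7-C9. C4-C9 drops to a single bond, and so does N3-N5.

What has to be known before a barrier for this step can be trusted as a statement at all? The place where the geometry comes from, to begin with. The saddle point and the minima on both sides were optimised at B3LYP-D3(BJ)/def2-SVP, and every other level here is a single point on those geometries. Two questions stay open. How high is the barrier at each level? And how far apart do the levels put it?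

Energies are given in electronic energy at B3LYP-D3(BJ)/def2-SVP in the gas phase and a barrier is counted from the separated molecules, unless something else is named. The starting figure is an 18.2 kcal/mol barrier above the separated molecules, in electronic energy at B3LYP-D3(BJ)/def2-SVP in the gas phase.

Is one figure enough? A barrier here is a barrier at a named level, and each name needs its own number. Taking the single points one functional after another, the calculation yields a 28.1 kcal/mol barrier above the separated molecules, in electronic energy at M06-2X/def2-TZVP//B3LYP-D3(BJ)/def2-SVP in the gas phase. Next stands a 25.0 kcal/mol barrier above the separated molecules, in electronic energy at ωB97X-D/6-311+G(d,p)//B3LYP-D3(BJ)/def2-SVP in the gas phase. The last single point brings a 27.9 kcal/mol barrier above the separated molecules, in electronic energy at ωB97X-D/def2-TZVP//B3LYP-D3(BJ)/def2-SVP in the gas phase.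

What about the two ends of the path, with the saddle point left aside? The starting figure for that question is a -30.1 kcal/mol reaction energy between the separate, relaxed molecules of the two sides, in electronic energy at B3LYP-D3(BJ)/def2-SVP in the gas phase. The single points, in the same order, bring a -28.8 kcal/mol reaction energy between the separate, relaxed molecules of the two sides, in electronic energy at M06-2X/def2-TZVP//B3LYP-D3(BJ)/def2-SVP in the gas phase. Next stands a -32.8 kcal/mol reaction energy between the separate, relaxed molecules of the two sides, in electronic energy at ωB97X-D/6-311+G(d,p)//B3LYP-D3(BJ)/def2-SVP in the gas phase. The last of them comes to a -29.4 kcal/mol reaction energy between the separate, relaxed molecules of the two sides, in electronic energy at ωB97X-D/def2-TZVP//B3LYP-D3(BJ)/def2-SVP in the gas phase.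

How large is the gap between the starting barrier and each of the others, and in which direction does it run? Going from B3LYP-D3(BJ)/def2-SVP to M06-2X/def2-TZVP//B3LYP-D3(BJ)/def2-SVP, in electronic energy in the gas phase, raises the barrier, counted from the separated molecules, by 9.9 kcal/mol. Next, going from B3LYP-D3(BJ)/def2-SVP to ωB97X-D/6-311+G(d,p)//B3LYP-D3(BJ)/def2-SVP, in electronic energy in the gas phase, raises the barrier, counted from the separated molecules, by 6.8 kcal/mol. Finally, going from B3LYP-D3(BJ)/def2-SVP to ωB97X-D/def2-TZVP//B3LYP-D3(BJ)/def2-SVP, in electronic energy in the gas phase, raises the barrier, counted from the separated molecules, by 9.7 kcal/mol.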